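The bonds to be made and the bonds whose order changes can all be read by label from the reaction as drawn: `C/[N+:1]([CH2-:8])=[CH:6]\C#N.COC[C:4]#[CH:7]>>COC[C:4]1=[CH:7][CH2:8][N:1](C)[C@H:6]1C#N`. As drawn, from left to right, this step is a 1,3-dipolar cycloaddition of an azomethine ylide to an alkyne.

Two bonds form, C6-C4 and C8-C7, and every atom of both molecules stays in the product. The ylide `C/[N+:1]([CH2-:8])=[CH:6]\C#N` has a three-atom core of C8, N1 and C6. Its middle atom, N1, is drawn with the positive charge and bears a methyl group. A single bond joins N1 to C8, a methylene end drawn with the negative charge. A double bond joins N1 to C6, which bears one hydrogen and a cyano group. The alkyne `COC[C:4]#[CH:7]` has its triple bond between C4 and C7. C7 is the terminal carbon and bears one hydrogen. C4 bears a methoxymethyl group, whose methylene is linked through oxygen to a methyl group.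

The two ends of the ylide meet the two ends of the triple bond in one particular pairing. C6-C4 joins the carbon with the cyano group to the carbon with the methoxymethyl group. C8-C7 joins the methylene end to the terminal alkyne carbon. C4-C7 drops to a double bond, and N1-C6 drops to a single bond.

The product `COC[C:4]1=[CH:7][CH2:8][N:1](C)[C@H:6]1C#N` has a new five-membered ring of N1, C6, C4, C7 and C8, with the double bond between C4 and C7 inside it. N1 is now a neutral ring nitrogen with its methyl group, and C6 is a stereocentre bearing hydrogen and the cyano group.

Gas phase, electronic energies, barriers from the complex of the two partners; the geometries come from B3LYP-D3(BJ)/def2-SVP. Counted from the separated molecules this step's barrier at M06-2X/def2-TZVP is 1.2 kcal/mol: the two first bind to a complex 5.4 kcal/mol below them, and it is from that complex that the climb to the saddle point starts; so the barriers here count from it. -0.6 kcal/mol: by so much this step's barrier moves from M06-2X/def2-TZVP, 6.6 kcal/mol, to ωB97M-V/def2-TZVP, 6.0 kcal/mol. For that change the class's median is -0.5 kcal/mol over 137 steps computed alike; eight of ten lie between -0.9 kcal/mol and -0.2 kcal/mol; this step lies inside that span. A next step of this class computed alike: its barrier at M06-2X/def2-TZVP plus the class's median, give or take 0.4 kcal/mol, is what to expect at ωB97M-V/def2-TZVP: it held in eight of ten or more of these steps. For this step the sum is 6.1 kcal/mol and the barrier at ωB97M-V/def2-TZVP 6.0 kcal/mol: 0.1 kcal/mol apart, within the allowance; without the median added the miss is 0.6 kcal/mol; this step is one of the 137 steps counted.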